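The trifluoroacetyl member is `O=C(C(F)(F)F)[C:9]1=[CH:7][CH2:8][CH2:5]1>>O=C(C(F)(F)F)[C:9]([CH:7]=[CH2:8])=[CH2:5]`, and the pentafluorophenyl member is `Fc1c(F)c(F)c([C:9]2=[CH:7][CH2:8][CH2:5]2)c(F)c1F>>Fc1c(F)c(F)c([C:9]([CH:7]=[CH2:8])=[CH2:5])c(F)c1F`. Taken from left to right as drawn, each of the two reactions is an electrocyclic ring opening of a cyclobutene.

Both reactions share one carbon skeleton and one set of labels. The left-hand side of each is a four-membered carbon ring with one double bond and one substituent. The right-hand side of each is an open chain of four carbons with two double bonds, and the substituent is attached to that chain. In the ring, C9 carries the substituent and is double-bonded to C7, which bears one hydrogen; C8 and C5 are methylene carbons joined to each other, with C8 bound to C7 and C5 bound to C9. The bond changes are the same for both members. C8-C5 breaks, which opens the ring. C7-C9 drops to a single bond. C8-C7 rises to a double bond, and so does C9-C5. C5 and C8 are thus the methylene ends of the chain, with C9 and C7 as its inner atoms. The one group that is changed stands on C9 on both sides of each reaction: the trifluoroacetyl member has the trifluoroacetyl group there, bound through its carbonyl carbon, and the pentafluorophenyl member has the pentafluorophenyl group, bound through a ring carbon. C9 is one end of C7-C9 and of C9-C5, and it is a neighbour of C5, one end of the bond that breaks.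

Either member's reaction energy is a difference between the reactant and the product, each at its lowest located minimum: right-hand side less left-hand side; neither the kind of energy nor the medium changes: each number is an electronic reaction energy in the gas phase; reaction energies are ranked with their signs, the more negative being the lower, and not ranked at 1.0 kcal/mol or less apart; the structures of reactants and products were optimised once, at B3LYP-D3(BJ)/def2-SVP, and both levels use them. The trifluoroacetyl member's reaction energy at B3LYP-D3(BJ)/def2-SVP amounts to -4.3 kcal/mol, the pentafluorophenyl member's to -4.7 kcal/mol; with a difference of 0.4 kcal/mol no lower member is named. For the reaction energy at B3LYP-D3(BJ)/def2-TZVP the calculation returns -5.6 kcal/mol for the trifluoroacetyl member and -7.8 kcal/mol for the pentafluorophenyl member: a difference of 2.2 kcal/mol, and the pentafluorophenyl member lies lower. Run the pentafluorophenyl member's reaction forwards and the trifluoroacetyl member's backwards, on paper: the energy of that exchange is the pentafluorophenyl member's reaction energy less the trifluoroacetyl member's. From B3LYP-D3(BJ)/def2-SVP to B3LYP-D3(BJ)/def2-TZVP, -1.3 kcal/mol is the shift of the trifluoroacetyl member's reaction energy and -3.1 kcal/mol that of the pentafluorophenyl member's; the difference reads -0.4 kcal/mol at B3LYP-D3(BJ)/def2-SVP and -2.2 kcal/mol at B3LYP-D3(BJ)/def2-TZVP and so changes by 1.8 kcal/mol. From 120 reactions of this class 177 pairs were formed and counted: this change of level shifts a reaction energy by 2.6 kcal/mol and the difference within a pair by 0.4 kcal/mol, median sizes; in eight pairs out of ten the difference changes by at most 0.8 kcal/mol; ranking is possible at B3LYP-D3(BJ)/def2-SVP for 114 pairs: at B3LYP-D3(BJ)/def2-TZVP the ranking comes out the same in 105, opposite in none, too close to call in 9; this pair is one of the pairs counted for the class. For one more pair from the class, take the difference as it stands at B3LYP-D3(BJ)/def2-SVP and use that value at B3LYP-D3(BJ)/def2-TZVP: eight pairs out of ten stay within 0.8 kcal/mol; in 105 of the 114 ranked pairs the lower member stays the same; single reaction energies are shifted at least twice as much, 2.6 kcal/mol against 0.4 kcal/mol in the median; the counts compare one setting with the other and give no verdict on either level. This pair: a change of 1.8 kcal/mol in the difference, outside the 0.8 kcal/mol that covers eight pairs in ten; no ranking can be given at B3LYP-D3(BJ)/def2-SVP; at B3LYP-D3(BJ)/def2-TZVP the pentafluorophenyl member is the lower.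

How often such an estimate holds was counted on some computed cases of the class; for further cases it may hold less often.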